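Student: Here is a step, `[H]/[N:4]=[C:6](/C=C)O[CH2:7][CH2:2][OH:3]>>C=C[C:6]1([NH2:4])O[CH2:7]1.[O:3]=[CH2:2]`: what happens in it, and what margin do I keep on the barrier of a further step of its class?

Tutor: Two bonds have to be made, C7-C6 and N4-H3, and two have to be broken, C7-C2 and O3-H3. The steps of one class all share one pattern of changing bonds between the same elements; in this step a carbon-carbon bond forms, a hydrogen-nitrogen bond forms, a carbon-carbon bond breaks, a hydrogen-oxygen bond breaks, a carbon-oxygen single bond becomes a double bond and a carbon-nitrogen double bond becomes a single bond; the members are steps that start from one molecule, taken from a public data set and computed anew. For the class it counts which bonds change and which of them share an atom, nothing else in the molecule; no member has more than 10 non-hydrogen atoms.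

The reactant, `[H]/[N:4]=[C:6](/C=C)O[CH2:7][CH2:2][OH:3]`, is one open chain. C6 bears a vinyl group, a double bond to N4 and a single bond to the chain oxygen, which carries no label. N4 bears one hydrogen and no other group. Beyond the chain oxygen stand two methylene carbons, C7 and then C2, joined to each other, and C2 ends the chain with the hydroxyl group O3-H3. C7 is the atom shared by C7-C6 and C7-C2, and H3 is the atom shared by N4-H3 and O3-H3. C6-N4 drops to a single bond, and C2-O3 rises to a double bond. At the saddle point the reacting atoms C7, C6, N4, H3, O3 and C2 form a ring of six atoms.

One product, `C=C[C:6]1([NH2:4])[CH2:7]O1`, holds a new ring of three members: C6, C7 and the chain oxygen. C6 in it bears the vinyl group and an amino group, whose nitrogen N4 holds the former H3 beside its original hydrogen. C2 and O3 make up the other product, formaldehyde, `C=O`.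

The two barriers told here count from the minimum at the reactant end of the path; in this class one molecule passes through the saddle point; all at B3LYP-D3(BJ)/def2-SVP, geometries and harmonic frequencies too, as an ideal gas at 298.15 K and 1 atm. Zero-point energy, thermal enthalpy and entropy all change on the way up; the first two changes, and minus the temperature times the third, make the electronic barrier a free energy of activation. In electronic energy the barrier is 64.3 kcal/mol, in free energy 61.5 kcal/mol: this step's correction comes to -2.8 kcal/mol. 30 steps of the class are counted: their median correction is -2.8 kcal/mol, and four of five run from -4.2 kcal/mol to -1.8 kcal/mol; this step's correction lies inside that range. With 2.8 kcal/mol taken off, the electronic barrier met the barrier in free energy within 1.4 kcal/mol in at least four of five counted steps; the same serves for a further step of the class. Here: 61.5 kcal/mol with the median correction, 61.5 kcal/mol by the calculation: 0.0 kcal/mol apart, inside the margin.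

How often such an estimate holds was counted on some computed cases of the class; for further cases it may hold less often.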